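Let me look at what sits where. I start with the methyl member, drawn with its labels: `C[C:3]#[N+:7][S-:5].C/[N:4]=[CH:1]/CCC#N>>C[C:3]1=[N:7][S:5][C@@H:1](CCC#N)[N:4]1C`. C3 is the carbon of a triple bond to N7, N7 carries the positive charge, and S5, bonded to N7, carries the negative one. C3 bears the methyl group. The partner is the same in all four members: `C/[N:4]=[CH:1]/CCC#N`. N4 bears a methyl group and is double-bonded to C1. C1 bears one hydrogen and a chain of two methylene units that ends in a cyano group.

Now the bonds. Two bonds form: C3-N4 and S5-C1. C3-N4 joins the carbon end of one molecule to the nitrogen of the other, and S5-C1 joins the sulfur end to the carbon of the other. C3-N7, drawn triple in the reactant, is drawn double in the product, and N4-C1 drops to a single bond. No bond breaks as drawn. I count the ring of the drawn product: five members, made of one sulfur, two nitrogens and two carbons. It runs from C3 through N7, S5, C1 and N4 back to C3. The formal charges of the reactant are gone in the product.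

One place changes along the series: the group on C3. The other three reactants are `FC(F)[C:3]#[N+:7][S-:5]`, `N#CC[C:3]#[N+:7][S-:5]` and `FC(F)(F)[C:3]#[N+:7][S-:5]`, with the difluoromethyl, cyanomethyl and trifluoromethyl groups on C3. In all four members the group is joined to C3 through a carbon, so the varied atoms stand right beside the new bond C3-N4. S5 is reached from C3 only through N7. I sort the members by what stands on that carbon. The methyl member has hydrogens alone there. The difluoromethyl and trifluoromethyl members have fluorine there. The cyanomethyl member has a cyano group there.

Two things are open. How high is the barrier in each member? What else changes from member to member along with it?

Energies come next, and I fix the convention: unless something else is named, an energy here is an electronic energy at ωB97M-V/def2-TZVP on geometries from B3LYP-D3(BJ)/def2-SVP in the gas phase and a barrier is counted from the separated molecules. In rising order of the barrier in electronic energy above the separated molecules at ωB97M-V/def2-TZVP//B3LYP-D3(BJ)/def2-SVP in the gas phase: the cyanomethyl member, -2.3 kcal/mol; the difluoromethyl member, -0.9 kcal/mol, and the trifluoromethyl member, -0.6 kcal/mol, about the same; the methyl member, 2.4 kcal/mol. I note a range of 4.7 kcal/mol between the lowest and the highest value of the barrier in electronic energy above the separated molecules at ωB97M-V/def2-TZVP//B3LYP-D3(BJ)/def2-SVP in the gas phase in the series.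

Now I go from the two molecules all the way to the ring. In rising order of the reaction energy in electronic energy between the separate, relaxed molecules of the two sides at ωB97M-V/def2-TZVP//B3LYP-D3(BJ)/def2-SVP in the gas phase: the difluoromethyl member, -56.3 kcal/mol, and the trifluoromethyl member, -56.2 kcal/mol, about the same; the cyanomethyl member, -53.9 kcal/mol; the methyl member, -46.8 kcal/mol.

Does the reaction energy go along with the barrier here?

Among the four members, in three of the five pairs that differ in both, the lower barrier in electronic energy above the separated molecules at ωB97M-V/def2-TZVP//B3LYP-D3(BJ)/def2-SVP in the gas phase goes with the lower reaction energy between the separate, relaxed molecules of the two sides, in the other two with the higher: the two do not go one way together.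

I turn to the geometry at the transition state. How long is S5-C1 there? In rising order of the length of S5-C1 at the transition state: the methyl member, 2.78 Å; the cyanomethyl member, 2.88 Å; the difluoromethyl member, 2.94 Å; the trifluoromethyl member, 3.19 Å.

Does that distance go along with the barrier?

Among the four members, in three of the five pairs that differ in both, the lower barrier in electronic energy above the separated molecules at ωB97M-V/def2-TZVP//B3LYP-D3(BJ)/def2-SVP in the gas phase goes with the longer S5-C1 distance at the transition state, in the other two with the shorter: the two do not go one way together.

Now the other new bond, C3-N4. The optimised structures have a C3-N4 distance of 2.06 Å at the transition state of the methyl member and a C3-N4 distance of 2.05 Å at the transition state of the cyanomethyl member. The two members with fluorine show a C3-N4 distance of 2.03 Å at the transition state of the difluoromethyl member and a C3-N4 distance of 2.04 Å at the transition state of the trifluoromethyl member.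

Lengths are one measure, and I want a second. By bond order is meant the Wiberg bond order in the IAO basis, at B3LYP-D3(BJ)/def2-SVP. How far has each new bond come at the transition state? C3-N4 has covered 27% of the way to its product bond order at the transition state of the methyl member, and S5-C1 has covered 22% of the way to its product bond order. Then C3-N4 has covered 28% of the way to its product bond order at the transition state of the difluoromethyl member, and S5-C1 has covered 16% of the way to its product bond order. For the member with the cyano group, C3-N4 has covered 28% of the way to its product bond order at the transition state of the cyanomethyl member, and S5-C1 has covered 18% of the way to its product bond order. That leaves one: C3-N4 has covered 26% of the way to its product bond order at the transition state of the trifluoromethyl member, and S5-C1 has covered 11% of the way to its product bond order. I stay with that member: at the transition state of the trifluoromethyl member, S5-C1 is less advanced than C3-N4.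

And where on the path do the saddle points stand? The transition state is early in all four members.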